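`C[C@@:5]1(c2cc(F)cc(F)c2)[CH2:1][C:2](=O)[O:4]1`

Bonds C1-C2 and C5-O4: what has to happen to them in this step, `C[C@@:5]1(c2cc(F)cc(F)c2)[CH2:1][C:2](=O)[O:4]1>>C[C:5](c1cc(F)cc(F)c1)=[CH2:1].O=[C:2]=[O:4]`? The step drawn here, read from left to right, is a loss of carbon dioxide from a beta-lactone ([2+2] cycloreversion to an alkene). What do you have on the left? The reactant, `C[C@@:5]1(c2cc(F)cc(F)c2)[CH2:1][C:2](=O)[O:4]1`, is a single molecule with a four-membered ring. Its ring atoms, in order, are C5, C1, C2 and O4. C1 is a methylene carbon with two hydrogens. C2 is the carbonyl carbon, with its carbonyl oxygen outside the ring, and O4 is the ring oxygen that joins C2 to C5. What sits on C5? You find a methyl group and a difluorophenyl ring, with its two fluorines meta to the point of attachment, and the drawing gives this carbon a defined configuration. And on the right? You have two molecules: the alkene `[CH2:1]=[C:5](C)c1cc(F)cc(F)c1` and carbon dioxide, `O=[C:2]=[O:4]`. C1-C2 breaks, and C5-O4 breaks. C1-C5 rises to a double bond, and C1 is now the methylene end of the alkene. O4-C2 rises to a double bond, and C2 now carries O4 and the former carbonyl oxygen. Which stereocentre is gone? That is C5, now a doubly bonded carbon. All energies are electronic energies in the gas phase; both levels are run on one set of geometries, from B3LYP-D3(BJ)/def2-SVP; by reaction energy is meant the difference between the separate, relaxed molecules of the two sides. The reaction energy of this step is -9.0 kcal/mol at B3LYP-D3(BJ)/def2-SVP, -14.7 kcal/mol at B3LYP-D3(BJ)/def2-TZVP; that is a shift of -5.7 kcal/mol. Within the class, over 172 counted steps, the same change of level shifts the reaction energy by -6.0 kcal/mol in the median, by -6.7 kcal/mol to -5.1 kcal/mol in eight of ten; this step, one of those counted, lies inside that span. For a further step of this class, its reaction energy at B3LYP-D3(BJ)/def2-SVP less 6.0 kcal/mol stands for the one at B3LYP-D3(BJ)/def2-TZVP, usually to within 0.9 kcal/mol, as far as that span reaches from the median; such a margin covers the move from one level to the other and says nothing of the error left at the second. This step by the rule: -9.0 kcal/mol less 6.0 kcal/mol comes to -15.0 kcal/mol; at B3LYP-D3(BJ)/def2-TZVP the calculation gives -14.7 kcal/mol, 0.3 kcal/mol away, inside the margin.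

How often such an estimate holds was counted on some computed cases of the class; for further cases it may hold less often.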